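Trust nothing yet; look at the drawings. `C[CH:3]=[CH2:6].O=[C:5]1CN[CH2:16]1>>C[CH:3]1[CH2:6][C:5](=O)CN[CH2:16]1` is the first reaction and `[O:8]=[CH:4][CH2:15][OH:11].[OH:9][N:13]=[O:10]>>[OH:8][CH:4]([OH:11])[CH2:15][N+:13](=[O:10])[O-:9]` is the second reaction. Which stands higher, the barrier for propene entering a four-membered ring ketone to give a six-membered ring, or the barrier for nitrous acid putting its nitrogen onto a hydroxy aldehyde, and by how much, in electronic energy and in free energy?

Begin with the first reaction and check each atom. One partner, `[CH2:6]=[CH:3]C`, is propene: a methyl group stands on C3, and a double bond joins C3 to the methylene end C6. The other partner, `O=[C:5]1CN[CH2:16]1`, is a four-membered ring made of C5, two methylene carbons and a nitrogen that bears a hydrogen. C5 carries the ketone oxygen. C16 is the ring methylene carbon bonded to both C5 and the nitrogen.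

Now the changes. Two bonds form, C3-C16 and C6-C5. C16-C5 breaks, and C3-C6 drops to a single bond. Each neighbour can be checked by eye: C5 now has C6 where it had C16, and C16 now has C3 where it had C5. C3 and C6 stay bonded to each other, and the two carbons of propene now stand in the ring between C5 and C16. Read round the ring of `C[CH:3]1[CH2:16]NC[C:5](=O)[CH2:6]1`: C3, C6, C5, a methylene carbon, the nitrogen, C16, and back to C3. That makes six ring atoms. The nitrogen keeps the same two carbon neighbours on both sides of the drawing, C5 keeps its ketone oxygen, and C3 keeps its methyl group. The hydrogens sit on the carbons and on the ring nitrogen, and each stays on its atom.

The second reaction gets the same inspection. It starts from `[O:8]=[CH:4][CH2:15][OH:11]`, a chain of two carbons: C4 is the aldehyde carbon, doubly bonded to O8, and C15 is the methylene carbon that bears the hydroxyl oxygen O11. Its partner, `[O:10]=[N:13][OH:9]`, is nitrous acid: H9 stands on O9, O9 stands on N13, and O10 is doubly bonded to N13. The hydrogens of this drawing sit on C4, C15, O11 and O9.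

Here three bonds form and two break. C15-O11 breaks and C4-O11 forms, which carries the hydroxyl oxygen across to the neighbouring carbon. C15-N13 forms, and the nitrogen now stands on the carbon that held that oxygen. O9-H9 breaks and O8-H9 forms, and C4-O8 drops to a single bond. The carbon-carbon bond of the chain stays intact. The product, `[O:10]=[N+:13]([O-:9])[CH2:15][CH:4]([OH:8])[OH:11]`, has a nitro group on C15, drawn with a positive charge on N13 and a negative charge on O9. It also has two hydroxyl groups on C4, one through O8 and one through O11.

Lay the two drawings side by side. Both are built from the same four elements, and both begin with a carbon-oxygen double bond in one partner. In both, that carbonyl carbon takes on a new bond. The first reaction keeps its carbon-oxygen double bond to the end; the second reaction turns it into a hydroxyl group. The first reaction has a ring at both ends of its drawing, and the second reaction has an open chain at both ends. The nitrogen of the first reaction stands in the ring throughout, while the nitrogen of the second reaction ends bonded to carbon and carrying a formal charge.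

Checked against the two drawings, one or more of the bonds that form or break in the second reaction end at a hydrogen atom, in the first reaction none does; both start from two molecules and end as one; the two are paired because their electronic barriers lie within 5.0 kcal/mol, their heavy atoms within three, they share no molecule and are not of one class.

The level is ωB97M-V/def2-TZVP on geometries from B3LYP-D3(BJ)/def2-SVP in the gas phase throughout; each barrier is counted from the separated molecules. Zero-point and thermal terms come from a frequency calculation at B3LYP-D3(BJ)/def2-SVP, at 298.15 K. For the first reaction, in kcal/mol: 51.1 in electronic energy, 52.7 with zero-point energy, 51.7 as an enthalpy, 65.7 as a free energy (harmonic, 1 atm), 63.8 as a free energy (low modes after Grimme, 1 M). The second reaction's barrier in kcal/mol: electronic energy 47.2; with zero-point energy 47.0; enthalpy 46.1; free energy (harmonic, 1 atm) 59.0; free energy (low modes after Grimme, 1 M) 57.2. Moving the standard state from 1 atm to 1 M lowers both free-energy barriers by 1.9 kcal/mol at 298.15 K (RT ln 24.46): in each reaction two molecules become one saddle point. What is left of the last step once the standard state is set aside, 0.0 in the first reaction and +0.1 kcal/mol in the second, is the low modes' treatment after Grimme.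

The first reaction's barrier is the higher in both: by 3.9 kcal/mol in electronic energy and by 6.6 kcal/mol in free energy (low modes after Grimme, 1 M), a gap wider by 2.7 kcal/mol. Zero-point energy changes the first reaction's barrier less the second's by +1.8, the step to enthalpy by -0.1, the step to free energy by +1.1 and the last step by -0.1 kcal/mol; a plus raises the first reaction's barrier against the second's. Of the four steps zero-point energy moves the gap most; among pairs of this kind (a hydrogen at the changing bonds in one reaction alone; both from two molecules to one) chosen as this one is, computed alike, in which one step leads at all, it is that step in 57 of every 100. Adding zero-point energy moves the second reaction's barrier by -0.2 and the first reaction's by +1.6 kcal/mol: the second reaction's step is the lower.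

In the second reaction O9-H9 breaks, and that bond sits on the nitrous acid molecule, joining H9 to the oxygen that stands on N13. The drawings show eleven bonds to hydrogen at the start of the first reaction and five at the start of the second. The first reaction has eleven modes above 2,500 cm-1 in the two separate molecules and eleven at the saddle point; the second has five and four; in both the first count equals the number of bonds to hydrogen atoms; in the second reaction one bond to hydrogen breaks, O9-H9, and one such mode is missing at the saddle point; in the first reaction none breaks and none is missing. The modes above 2,500 cm-1 move the first reaction's barrier by -0.1 and the second's by -4.1 kcal/mol: the second reaction's part is the lower; all other modes together move the first's by +1.7 and the second's by +3.9 kcal/mol. What the modes above 2,500 cm-1 take in the second reaction, all other modes together about give back. The zero-point step is the lower where a hydrogen is among the atoms whose bonds form or break, as in 67 of 100 pairs of this kind; here every pair of the kind is counted, whichever step leads, and only the two zero-point steps are compared.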